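Look first at what sits on the reacting atoms in `Fc1cc(F)cc(-c2c[c:5]([O:10][CH2:6][CH:8]=[CH2:1])[cH:2][cH:11][cH:9]2)c1>>Fc1cc(F)cc(C2=C[C:5](=[O:10])[C@H:2]([CH2:1][CH:8]=[CH2:6])[CH:11]=[CH:9]2)c1`. The step drawn here, read from left to right, is a Claisen-type [3,3]-sigmatropic rearrangement of an allyl vinyl or allyl aryl ether, sulfide or amine.

The reactant is a biaryl with an allyl ether on one ring. On that ring, C5 carries the oxygen O10, and O10 carries the allyl chain: the methylene C6, then C8, then the terminal methylene C1, with a double bond between C8 and C1. Next to C5 stands C2, a ring carbon that bears a hydrogen and no other group. Beyond C2 come C11 and C9, each with a hydrogen. The other ring carbon next to C5 also bears a hydrogen, and the carbon beyond it carries the second aryl ring, a phenyl with two fluorines, each meta to the bond between the rings. That aryl group stands meta to the oxygen and para to C2.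

In the step, the new carbon-carbon bond C2-C1 forms and the O10-C6 bond breaks. C5-O10 rises to a double bond, C6-C8 rises to a double bond, and C8-C1 drops to a single bond. In the ring, C2-C5 and C2-C11 each drop to a single bond, and C11-C9 rises to a double bond. At the saddle point the six atoms C1, C2, C5, O10, C6 and C8 form a ring with a chair shape, and C2-C11 and C11-C9 lie outside it.

The product `[CH2:6]=[CH:8][CH2:1][C@@H:2]1[CH:11]=[CH:9]C(c2cc(F)cc(F)c2)=C[C:5]1=[O:10]` is a cyclohexadienone: C5 is now a ketone carbon, and C2 is a saturated stereocentre bearing its hydrogen and the allyl chain, attached through C1 and ending in the methylene C6.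

Barriers from the reactant at its lowest located minimum, in electronic energy, in the gas phase, on geometries optimised at B3LYP-D3(BJ)/def2-SVP. Between B3LYP/def2-SVP and B3LYP-D3(BJ)/def2-SVP this step's barrier moves by -3.3 kcal/mol: from 38.0 kcal/mol to 34.7 kcal/mol. The 2,091 steps of its class computed alike show -3.3 kcal/mol in the median for that change, eight of ten between -5.2 kcal/mol and -1.6 kcal/mol: this step lies inside that span. For a next step of this class computed alike: add the class's median to the barrier at B3LYP/def2-SVP and allow for 1.9 kcal/mol: so near the sum came to the barrier at B3LYP-D3(BJ)/def2-SVP in eight of ten or more of these steps. For this step the sum is 34.7 kcal/mol and the barrier at B3LYP-D3(BJ)/def2-SVP 34.7 kcal/mol: 0.0 kcal/mol apart, within the allowance.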